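What stands on the reacting atoms? The step as drawn is `C/[CH:4]=[CH:8]\OC(F)(F)F.C[C:6](=[O:2])[O:10][OH:9]>>C[C@@H:4]1[C@H:8](OC(F)(F)F)[O:9]1.C[C:6]([OH:2])=[O:10]`. On the alkene side, C4 carries a methyl group and a hydrogen, and C8 carries a hydrogen and an oxygen that bears a trifluoromethyl group. C4 and C8 are joined by a double bond. On the peracid side, O9 carries H9 and is bonded to O10; O10 is bonded to C6, which also holds a methyl group and the doubly bonded O2.

What has to change to get from left to right? C4-O9 and C8-O9 form, and a three-membered ring of C4, C8 and O9 closes. O9-O10 and O9-H9 break, and H9-O2 forms. C4-C8 drops to a single bond, C6-O2 drops to a single bond, and O10-C6 rises to a double bond. As drawn, from left to right, this step is an epoxidation of an alkene by a peracid (the Prilezhaev reaction).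

The drawing names the bonds and puts no price on them. Three questions stay open: how high is the barrier, what energy lies between the two sides, and how far do these numbers differ from one level to another? Any answer needs its level. The saddle point and the minima on both sides were optimised at B3LYP-D3(BJ)/def2-SVP; each other level here is a single point on those structures. Unless something else is named, an energy here is an electronic energy at B3LYP-D3(BJ)/def2-SVP in the gas phase and a barrier is counted from the separated molecules.

How high, then? The calculation gives a barrier of 13.1 kcal/mol in electronic energy above the separated molecules at B3LYP-D3(BJ)/def2-SVP in the gas phase. And the two sides? Between them lies a reaction energy that comes to -50.9 kcal/mol in electronic energy between the separate, relaxed molecules of the two sides at B3LYP-D3(BJ)/def2-SVP in the gas phase.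

What has to be known next is what another level makes of the same structures, so take M06-2X/6-31G(d). Its single points bring a barrier of 26.6 kcal/mol in electronic energy above the separated molecules at M06-2X/6-31G(d)//B3LYP-D3(BJ)/def2-SVP in the gas phase. For the two sides they bring a reaction energy that comes to -56.7 kcal/mol in electronic energy between the separate, relaxed molecules of the two sides at M06-2X/6-31G(d)//B3LYP-D3(BJ)/def2-SVP in the gas phase. How large is the shift against the geometry's own level? In electronic energy in the gas phase, the change from B3LYP-D3(BJ)/def2-SVP to M06-2X/6-31G(d)//B3LYP-D3(BJ)/def2-SVP raises the barrier, counted from the separated molecules, by 13.5 kcal/mol.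

One basis set remains to be asked about, and it comes with M06-2X/6-311+G(d,p). The single points there bring a barrier of 26.5 kcal/mol in electronic energy above the separated molecules at M06-2X/6-311+G(d,p)//B3LYP-D3(BJ)/def2-SVP in the gas phase. The two sides now show a reaction energy that comes to -57.7 kcal/mol in electronic energy between the separate, relaxed molecules of the two sides at M06-2X/6-311+G(d,p)//B3LYP-D3(BJ)/def2-SVP in the gas phase. And the shift from the geometry's own level to this one? In electronic energy in the gas phase, the change from B3LYP-D3(BJ)/def2-SVP to M06-2X/6-311+G(d,p)//B3LYP-D3(BJ)/def2-SVP raises the barrier, counted from the separated molecules, by 13.4 kcal/mol. Outside that comparison, ωB97M-V/def2-TZVP, which benchmarks usually find more accurate, gives this step a barrier of 24.3 kcal/mol on the same geometries. ωB97M-V/def2-TZVP also gives this step a reaction energy of -53.1 kcal/mol, though there it is not clearly the better level.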